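`CC[C@@]1(C(=O)OC)C[C@@:9]2(C)[N:3]=[N:5][C@@H:4]1[N:1]=[N:2]2`

Start with the two carbons that carry the reacting bonds, C9 and C4, in the step as drawn: `CC[C@@]1(C(=O)OC)C[C@@:9]2(C)[N:3]=[N:5][C@@H:4]1[N:1]=[N:2]2>>CC[C@@]1(C(=O)OC)C[C:9](C)=[N:3][N:5]=[CH:4]1.[N:1]#[N:2]`. The step drawn here, read from left to right, is a retro-Diels-Alder loss of dinitrogen from the bicyclic adduct of an azine and an alkene. What sits on C9? You find a methyl group, a ring methylene, N2 and N3. And on C4? You find one hydrogen, N1, N5 and a quaternary ring carbon. That quaternary neighbour bears an ethyl group and a methyl ester group, and it is bonded to the ring methylene as well. What links C9 and C4? Three bridges of two atoms each connect them: N3 and N5 joined by a double bond, N1 and N2 joined by a double bond, and the methylene with the quaternary carbon. Which bonds are lost? C9-N2 breaks, and N1-C4 breaks. The two nitrogens N1 and N2 leave as dinitrogen, `[N:1]#[N:2]`, and N2-N1 rises to a triple bond. What happens in the bridge that remains? C9-N3 rises to a double bond, C4-N5 rises to a double bond, and N5-N3 drops to a single bond. That leaves `CC[C@]1(C(=O)OC)[CH:4]=[N:5][N:3]=[C:9](C)C1`, a six-membered ring, in which C9 bears a methyl group and C4 a hydrogen at the two new carbon-nitrogen double bonds. On geometries from B3LYP-D3(BJ)/def2-SVP throughout: electronic energies in the gas phase, with barriers from the reactant at its lowest located minimum. At M06-2X/def2-TZVP this step's barrier is 10.9 kcal/mol, at ωB97M-V/def2-TZVP 12.2 kcal/mol: a move by +1.3 kcal/mol. For that change the class's median is +1.3 kcal/mol over 376 steps computed alike; eight of ten lie between +1.2 kcal/mol and +1.5 kcal/mol; this step lies inside that span. For a next step of this class computed alike, add the class's median to its barrier at M06-2X/def2-TZVP and allow 0.2 kcal/mol either way for the barrier at ωB97M-V/def2-TZVP: eight of ten or more of the counted steps lay inside. This step's own barriers, 10.9 kcal/mol at M06-2X/def2-TZVP and 12.2 kcal/mol at ωB97M-V/def2-TZVP, differ by 1.3 kcal/mol; the class's median added gives a sum of 12.2 kcal/mol, 0.0 kcal/mol away: within the allowance. This step is one of the 376 steps counted.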